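Look at `CC[C:3](=[O:4])[Si:6](C)(C)C>>CC[C:3][O:4][Si:6](C)(C)C` and start on the left, at the carbonyl carbon C3: what sits on it? You find three neighbours: an ethyl group, O4 through a double bond, and Si6. Next door, Si6 carries three methyl groups besides C3, so it belongs to a trimethylsilyl group, and O4 carries nothing beyond C3.

The step drawn here, read from left to right, is a 1,2-shift of silicon from carbon to oxygen in an acylsilane.

What do you have to change to get from left to right? Count the bonds at silicon. On the left, Si6 is tied to C3 and to three methyl carbons. On the right, it is tied to O4 and to the same three methyl carbons. So the Si6-C3 bond breaks and the Si6-O4 bond forms. And between the other two reacting atoms? The C3-O4 bond drops to a single bond. Notice where the silicon starts: C3 is bonded to both O4 and Si6 on the left, while O4 and Si6 have no bond between them. The ethyl group stays on C3 and the three methyl groups stay on Si6, and the bonds to these groups are absent from the list of changes. Neither molecule has a ring, and neither shows a formal charge. The two sides hold the same atoms, so one molecule gives its isomer, with no partner involved.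

What is new in the product? O4 now bears C3 and Si6 through two single bonds, and C3 bears the ethyl group and O4 alone: a carbene carbon, drawn with two bonds and no hydrogen.

Counted from the reactant at its lowest located minimum: electronic energies, gas phase, geometries from B3LYP-D3(BJ)/def2-SVP throughout. 31.3 kcal/mol at M06-2X/def2-TZVP, 30.7 kcal/mol at ωB97M-V/def2-TZVP: this step's barrier moves by -0.6 kcal/mol between the two. Among the 41 steps of its class computed alike the median move is -0.2 kcal/mol; between -0.5 kcal/mol and 0.0 kcal/mol lie eight of ten: this step lies under the lower end of that span. The class's median move, -0.2 kcal/mol, is small: what counts on a next step of this class computed alike is the allowance: the barrier at M06-2X/def2-TZVP with the median added came within 0.3 kcal/mol of the barrier at ωB97M-V/def2-TZVP in eight of ten or more of these steps. For this step the sum did not come within the allowance: 31.1 kcal/mol, 0.4 kcal/mol from its barrier at ωB97M-V/def2-TZVP; taken as it is, the barrier at M06-2X/def2-TZVP misses that at ωB97M-V/def2-TZVP by 0.6 kcal/mol; this step is itself among the 41 steps counted.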